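`C[C@H:8]1[CH:7]=[C:5]([N+](=O)[O-])[O:9]1`

The question is what happens to the bonds in this step, where its transition state lies and what the step costs. How long is O9-C8 at the transition state, and how high is the barrier to reach it?

The step as drawn is `C[C@H:8]1[CH:7]=[C:5]([N+](=O)[O-])[O:9]1>>C/[CH:8]=[CH:7]/[C:5]([N+](=O)[O-])=[O:9]`. The step drawn here, read from left to right, is a four-electron ring opening of a 2H-oxete.

The reactant holds a four-membered ring of C8, C7, C5 and O9. C8 carries a methyl group and a hydrogen, C7 carries a hydrogen, and C5 carries the nitro group. C5-C7 is the double bond of the ring. In the product the ring is open and the chain is drawn with a carbonyl group on C5. O9-C8 breaks, O9-C5 rises to a double bond, C7-C8 rises to a double bond, and C5-C7 drops to a single bond.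

This leaves several matters open. How long is the breaking bond at the transition state? How far has each of the four bonds travelled there? Does O9 collect charge as the ring opens?

Charges are IAO charges and bond orders are Wiberg bond orders in the IAO basis, at B3LYP-D3(BJ)/def2-SVP. The optimised structures have O9-C8 measuring 1.49 Å at the reactant end of the path and O9-C8 measuring 2.01 Å at the transition state. That geometry carries a bond order of 0.48 for O9-C8, and O9-C8 has covered 50% of the way to its product bond order. The other three bonds show a bond order of 1.37 for O9-C5, a bond order of 1.20 for C7-C8 and a bond order of 1.50 for C5-C7. The transition state is central, and along the path the bonds change in one stage.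

On the charge, the calculation places O9 with a charge of -0.36 e at the reactant end of the path and O9 with a charge of -0.42 e at the transition state. At the other end of the breaking bond stand C8 with a charge of 0.13 e at the reactant end of the path and C8 with a charge of 0.14 e at the transition state.

What remains is the energy. Barriers are counted from the minimum at the reactant end of the path; unless something else is named they are given in electronic energy, in the gas phase, at ωB97M-V/def2-TZVP//B3LYP-D3(BJ)/def2-SVP. The climb to the transition state comes out as a barrier in electronic energy above the minimum at the reactant end of the path at ωB97M-V/def2-TZVP//B3LYP-D3(BJ)/def2-SVP in the gas phase that comes to 22.7 kcal/mol. Where does the step end? The path closes with a reaction energy in electronic energy between the minima at the two ends of the path at ωB97M-V/def2-TZVP//B3LYP-D3(BJ)/def2-SVP in the gas phase that comes to -30.5 kcal/mol.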